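Everything here starts from one drawing, `C[C:7](C)=[C:3](C)C[N:9](C)[CH:1]=O>>C[C:7](C)([CH:1]=O)[C:3]1(C)C[N:9]1C`. The forecaster thought of a single shift: the formyl carbon would leave the amide nitrogen for the far alkene carbon, while that nitrogen would close onto the near one.

What does the drawing itself contain? C1 carries the oxygen and a hydrogen, and it stands on N9. N9 also bears a methyl group and a methylene carbon, and that methylene links it to C3. C3 carries one methyl group and is double-bonded to C7, which carries two. In the drawn product the new bond C7-C1 forms, N9-C3 closes a three-membered ring with the methylene carbon, N9-C1 breaks, and C3-C7 drops to a single bond. Two bonds form and one breaks.

What would all that cost? The forecaster reasoned that the nitrogen would give up its delocalization with the carbonyl as N9-C1 stretched. The forecaster expected a further price from the new three-membered ring. C7 would also become quaternary on receiving the formyl carbon, and that too was expected to add to the bill. The forecaster judged that a shift of one carbon across an alkene would have no favourable orbital pathway and that it would be very costly.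

And where on the path would the saddle point lie? The forecaster reasoned that the product would end clearly above the reactant. The transition state should therefore resemble the product, with C7-C1 already fairly short and N9-C1 considerably stretched. The forecaster pictured a late transition state.

Three things now have to be pinned down, each with its own number: the height, the lengths and the position. What follows is electronic energy at ωB97M-V/def2-TZVP on geometries from B3LYP-D3(BJ)/def2-SVP in the gas phase wherever nothing else is named, with each barrier counted from the minimum at the reactant end of the path.

How high is the climb, and does the answer depend on the functional? Keeping the structures of the saddle point and of the minima on both sides as B3LYP-D3(BJ)/def2-SVP gave them, the barrier in electronic energy above the minimum at the reactant end of the path in the gas phase is 68.2 kcal/mol at B3LYP-D3(BJ)/def2-SVP, 68.2 kcal/mol at M06-2X/def2-TZVP and 66.5 kcal/mol at ωB97M-V/def2-TZVP. The blind forecast of 52.0 kcal/mol for the barrier in electronic energy above the minimum at the reactant end of the path at ωB97M-V/def2-TZVP//B3LYP-D3(BJ)/def2-SVP in the gas phase was 14.5 kcal/mol too low.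

What lies at the far end of the path? That end comes with a 23.1 kcal/mol reaction energy in electronic energy between the minima at the two ends of the path at ωB97M-V/def2-TZVP//B3LYP-D3(BJ)/def2-SVP in the gas phase.

The next thing to ask about is the new carbon-carbon bond, and a length means little without its yardstick. The calculation has C7-C1 measuring 1.54 Å at the product end of the path and C7-C1 measuring 1.80 Å at the transition state. The forecast of 2.05 Å for C7-C1 was 0.25 Å too long.

What of the bond that breaks? The optimised structures give N9-C1 measuring 1.36 Å at the reactant end of the path and N9-C1 measuring 1.56 Å at the transition state. The forecast of 1.90 Å for N9-C1 was 0.34 Å too long.

That leaves the ring closure at the nitrogen. Here the computed path has N9-C3 measuring 1.87 Å, beside N9-C3 measuring 1.46 Å at the product end of the path.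

Lengths of different bonds are hard to compare, so a second measure is worth having. Charges are IAO charges and bond orders are Wiberg bond orders in the IAO basis, at B3LYP-D3(BJ)/def2-SVP. For the three bonds in question the calculation finds a C7-C1 bond order of 0.60 at the transition state, an N9-C3 bond order of 0.45 and an N9-C1 bond order of 0.78. The old double bond stands at a C3-C7 bond order of 1.16.

Does anything happen to the charge on the two alkene carbons? The pairs are C3 with a charge of -0.03 e at the reactant end of the path and C3 with a charge of 0.16 e at the transition state, and for its partner C7 with a charge of 0.03 e at the reactant end of the path and C7 with a charge of -0.05 e at the transition state.

How far has each bond come, measured against its own total change? C7-C1 stands at 64% of its change in bond order. N9-C3 stands at 47% of its change in bond order. N9-C1 stands at 38% of its change in bond order. Along the path N9-C1 lags behind C7-C1. On average the three forming and breaking bonds stand at 50% of their change in bond order at the transition state, with a synchronicity of 0.85 at the transition state.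

The position can now be read. The blind forecast that the transition state would be late does not hold: the transition state is central.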